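Which bonds change in the step `O=[C:5]1[CH:8]=[C:1](c2ccncc2)[C@@H:7]1F>>O=[C:5]=[CH:8]/[C:1](c1ccncc1)=[CH:7]\F`, and what barrier does the calculation give for it? In the drawn reactant, C5 carries the carbonyl oxygen, C1 carries a pyridine ring joined through the ring carbon opposite its nitrogen, C7 carries a fluorine and a hydrogen, and C8 carries a single hydrogen. The step drawn here, read from left to right, is an electrocyclic ring opening of a cyclobutenone to a vinylketene.

The reactant `O=[C:5]1[CH:8]=[C:1](c2ccncc2)[C@@H:7]1F` has a four-membered ring that runs C5, C8, C1, C7 and back to C5. Its one carbon-carbon double bond is C8-C1. C7 is the one saturated ring carbon and the one stereocentre as drawn, and it stands between the carbonyl carbon C5 and the pyridine-bearing carbon C1.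

Four bonds change. C5-C7 breaks, and the ring opens there, between the carbonyl carbon and the fluorine-bearing carbon. C5-C8 rises to a double bond. C1-C7 rises to a double bond. C8-C1 drops to a single bond. These last three are changes of order between atoms that are already joined in the reactant. The bonds to fluorine and to the pyridine ring, and the carbon-oxygen bond, are drawn alike on both sides.

The product `O=[C:5]=[CH:8]/[C:1](=[CH:7]\F)c1ccncc1` is an open chain that runs C5, C8, C1, C7. New in it are the ketene unit, where C5 is doubly bound to both oxygen and C8, and the double bond C1-C7, whose end C7 now bears fluorine and hydrogen, with the fluorine drawn on the same side as C8.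

On geometries from B3LYP-D3(BJ)/def2-SVP throughout: electronic energies in the gas phase, with barriers from the reactant at its lowest located minimum. 33.8 kcal/mol at B3LYP-D3(BJ)/def2-SVP, 32.5 kcal/mol at B3LYP-D3(BJ)/def2-TZVP: this step's barrier moves by -1.3 kcal/mol between the two. The class's own record, 578 steps computed alike: a median move of -1.3 kcal/mol, eight of ten from -2.1 kcal/mol to -0.7 kcal/mol: this step lies inside that span. A next step of this class computed alike: its barrier at B3LYP-D3(BJ)/def2-SVP plus the class's median, give or take 0.8 kcal/mol, is what to expect at B3LYP-D3(BJ)/def2-TZVP: it held in eight of ten or more of these steps. On this step itself 33.8 kcal/mol with the median added gives 32.5 kcal/mol, 0.0 kcal/mol from the 32.5 kcal/mol at B3LYP-D3(BJ)/def2-TZVP: within that allowance.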